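`Fc1ccc([C:2]#[N+:4][O-:9])cc1.CS[C:5]#[CH:7]`

The ring of atoms in which the bonds change has five members, C2, N4, O9, C7 and C5, and they come from two molecules: `Fc1ccc([C:2]#[N+:4][O-:9])cc1.CS[C:5]#[CH:7]>>CS[c:5]1[c:2](-c2ccc(F)cc2)[n:4][o:9][cH:7]1`. The step drawn here, read from left to right, is a 1,3-dipolar cycloaddition of a nitrile oxide to an alkyne. On the left stands `[O-:9][N+:4]#[C:2]c1ccc(F)cc1`, the nitrile oxide: a para-fluorophenyl ring carries the chain C2, N4, O9, with a triple bond C2-N4, a formal plus charge on N4 and a formal minus charge on O9. Beside it stands `[CH:7]#[C:5]SC`, a terminal alkyne with the triple bond C5-C7; C5 carries the methylthio group through its sulfur, and C7 carries a hydrogen. On the right stands one molecule, `CS[c:5]1[cH:7][o:9][n:4][c:2]1-c1ccc(F)cc1`, an isoxazole. Two bonds are new there. C2-C5 forms between the nitrile carbon and the sulfur-bearing alkyne carbon, and O9-C7 forms between the oxygen and the hydrogen-bearing alkyne carbon. The para-fluorophenyl group on C2 and the methylthio group on C5 stand on neighbouring ring atoms. C2-N4 is drawn as a double bond in the ring, and C5-C7 is drawn as a double bond as well. The formal charges on N4 and O9 are gone from the drawing of the product. The geometries, the harmonic frequencies and the energies all come from one level, B3LYP-D3(BJ)/def2-SVP in the gas phase; throughout this class two molecules become one; for both reaction energies the reactant side's energy is taken off the product side's: a difference between the separate, relaxed molecules of the two sides. The correction of this step is +4.7 kcal/mol: its reaction energy is -80.4 kcal/mol in electronic energy and -75.7 kcal/mol with zero-point energy. Every vibration keeps some energy even at absolute zero, its zero-point energy; one molecule made from two has more vibrations than the two had together. Class aside, over 22,029 computed steps in which two molecules become one, none larger than 28 non-hydrogen atoms, the corrections centre on a median of +4.5 kcal/mol, with four in five between +3.4 kcal/mol and +5.6 kcal/mol; where no class is known, add 4.5 kcal/mol to the electronic reaction energy and keep a margin of 1.1 kcal/mol. That margin comes from the classes counted, most of them cycloadditions, and holds less often outside them. Counting this class alone, 231 steps give a median correction of +4.7 kcal/mol, four in five between +3.9 kcal/mol and +5.1 kcal/mol; the step told here stands inside that range. To estimate the reaction energy with zero-point energy of a further step of this class, add 4.7 kcal/mol to its electronic reaction energy and allow 0.8 kcal/mol, as far as that range reaches from the median; what the margin covers is the correction's spread, not the error of a reaction energy. This step by the coarser rule: -75.9 kcal/mol, against -75.7 kcal/mol from the calculation, a gap of 0.2 kcal/mol, inside that rule's margin of 1.1 kcal/mol. The class's rule on this step: -80.4 kcal/mol plus 4.7 kcal/mol gives -75.7 kcal/mol, which is the computed value to the tenth; of the two the class's rule lands nearer.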